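`[O:7]=[C:1]([NH:2][c:5]1[cH:6]cc(c(Cl)c1)N1CCC(N2CCCCC2)CC1)[C:3](C)(C)c1cccc(c1)C(F)(F)F`

The moving part is the bond C1-N2. I draw the whole molecule. `[O:7]=[C:1]([NH:2][c:5]1[cH:6]cc(c(Cl)c1)N1CCC(N2CCCCC2)CC1)[C:3](C)(C)c1cccc(c1)C(F)(F)F` The motion is a turn about the bond from carbon to nitrogen in an N-aryl amide. I read the neighbours. C1 holds O7 and the quaternary carbon C3, which bears methyl groups and a trifluoromethylphenyl ring. N2 holds H2 and the ring carbon C5, and that ring carries a chlorine and a piperidine bearing another piperidine. OrbMol v2 (a neural network potential) produced both energies and geometries.

The forecast came first, made with the kind of step, the drawing and a short note on the start in hand, and no number; the forecaster reasoned that N2 fed the carbonyl, that the axis began shortened with partial double character, and that turning it would break this overlap, lengthen the bond, pyramidalise N2 and strengthen the carbonyl. The forecaster took the start as the favoured arrangement and judged the end, with the aryl ring against C3 and its substituents, clearly higher, which placed the saddle toward the end and left a small reverse barrier. Several things, the forecaster reasoned, pulled the barrier below that of a simple alkyl amide: the ring on N2 competed for the lone pair, the freed lone pair could partly conjugate with the ring at the saddle, and twisting relieved some of the strain from C3. Against that, the forecaster weighed the piperidine nitrogen para to N2, which donated into the ring and made it a poorer acceptor, though the adjacent chlorine and a probable twist of the piperidine blunted this. Clash between C3 and the ring during passage added a little, the forecaster thought, but a pyramidal nitrogen let the groups evade each other. The forecaster settled on a barrier typical of a gas-phase secondary anilide and an axis reaching a single-bond length between an acyl carbon and a pyramidal nitrogen.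

Now I open the calculation. The measure is gas-phase electronic energy, from the starting minimum. I find the path crossing a saddle point 16.6 kcal/mol above the start. The path began from one initial conformer. The end lies at 0.7 kcal/mol against the start, which counts as level. At this level of theory the end lies lower, and the reverse barrier is larger, than the forecaster expected. The guess for the barrier, 15.5 kcal/mol, came out 1.1 kcal/mol too low. OrbMol v2 was fitted to ωB97M-V/def2-TZVPD.

Next I walk through the torsions. In the starting form C5 stands on the side of O7, and in the final form H2 does. The torsion O7-C1-N2-H2 passes from about 175° in the starting form to 64° at the top of the barrier and to about -5° in the final form. The torsion angle O7-C1-N2-C5 reads -67° at the top of the barrier, against about 0° in the starting form and about -175° in the final form. At the top of the barrier both groups on N2 lean toward O7, one on each face of the carbonyl plane. Only one of the two ways over the top was computed. I follow the ring at C5. The group joined through N2-C5 turns as well. The tilt about N2-C5, counted from flat, is about 10° in the starting form, about 15° at the top of the barrier and about 80° in the final form.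

I end on the axis and its surroundings. In the starting form C1-N2 is 1.36 Å, at the top of the barrier 1.45 Å, in the final form 1.37 Å. At the top of the barrier the sum of the three bond angles at N2 comes to about 340°; it is 360° in the starting form and 360° in the final form. In the starting form C1-O7 is 1.21 Å, at the top of the barrier 1.20 Å, in the final form 1.22 Å. In the starting form C1-C3 is 1.54 Å, at the top of the barrier 1.53 Å, in the final form 1.54 Å. For the axis at the transition state the forecast came to 1.44 Å, 0.01 Å too short.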